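In the diene `C/[CH:5]=[CH:4]\[CH:6]=[CH2:7]` a methyl group sits on C5, while the other terminus, C7, is an unsubstituted methylene end; C4 and C6 are the two inner carbons. In the alkene `CS(=O)(=O)/[CH:9]=[CH:8]/C` the methylsulfonyl group is bonded to C9 and a methyl group to C8. The product `CS(=O)(=O)[C@H:9]1[C@@H:5](C)[CH:4]=[CH:6][CH2:7][C@@H:8]1C` is a six-membered carbocycle in which C9, still bearing the methylsulfonyl group, stands between the two methyl-bearing carbons C5 and C8. Reading the two sides against each other, two bonds form: C7-C8 is a new bond and C5-C9 is a new bond. C7-C6 drops to a single bond, C4-C5 drops to a single bond and C8-C9 drops to a single bond, whereas C6-C4 rises to a double bond. At the saddle point the reacting atoms form a ring of six atoms, and the approach is exo. The saddle point and the minima on both sides were optimised at B3LYP-D3(BJ)/def2-SVP; every other level enters as single points on those geometries. How high is the barrier at the level of the geometries, and what does each of the other levels give for it? One convention comes before the energies: unless something else is named, an energy here is an electronic energy at B3LYP-D3(BJ)/def2-SVP in the gas phase, and a barrier is counted from the separated molecules. For the cycloaddition the calculation finds a barrier of 15.8 kcal/mol in electronic energy above the separated molecules at B3LYP-D3(BJ)/def2-SVP in the gas phase. The ring closure comes with a reaction energy of -47.6 kcal/mol in electronic energy between the separate, relaxed molecules of the two sides at B3LYP-D3(BJ)/def2-SVP in the gas phase. What does the dispersion term contribute? Leaving it out gives a barrier of 29.7 kcal/mol in electronic energy above the separated molecules at B3LYP/def2-SVP//B3LYP-D3(BJ)/def2-SVP in the gas phase. Put as a difference, at B3LYP-D3(BJ)/def2-SVP, in electronic energy, the D3(BJ) dispersion term lowers the barrier, counted from the separated molecules, by 13.9 kcal/mol. Another functional with the same basis set is next, and on the same geometries it yields a barrier of 14.8 kcal/mol in electronic energy above the separated molecules at PBE0-D3(BJ)/def2-SVP//B3LYP-D3(BJ)/def2-SVP in the gas phase. The other basis set then follows, beginning with the functional of the geometries, where the computed value is a barrier of 22.6 kcal/mol in electronic energy above the separated molecules at B3LYP-D3(BJ)/def2-TZVP//B3LYP-D3(BJ)/def2-SVP in the gas phase. Against the level of the geometries, in electronic energy in the gas phase, the change from B3LYP-D3(BJ)/def2-SVP to B3LYP-D3(BJ)/def2-TZVP//B3LYP-D3(BJ)/def2-SVP raises the barrier, counted from the separated molecules, by 6.8 kcal/mol. The reaction energy there is a reaction energy of -36.2 kcal/mol in electronic energy between the separate, relaxed molecules of the two sides at B3LYP-D3(BJ)/def2-TZVP//B3LYP-D3(BJ)/def2-SVP in the gas phase. Two further levels remain. For one of them, in electronic energy in the gas phase, the change from B3LYP-D3(BJ)/def2-SVP to ωB97X-D/def2-TZVP//B3LYP-D3(BJ)/def2-SVP raises the barrier, counted from the separated molecules, by 11.3 kcal/mol. For the other, in electronic energy in the gas phase, the change from B3LYP-D3(BJ)/def2-SVP to ωB97M-V/def2-TZVP//B3LYP-D3(BJ)/def2-SVP raises the barrier, counted from the separated molecules, by 9.1 kcal/mol. Outside that comparison, for steps of this kind the more reliable ωB97M-V/def2-TZVP puts the reaction energy about 10 kcal/mol lower than B3LYP-D3(BJ)/def2-TZVP does, which would make it about -46 kcal/mol for this step. For steps of this kind ωB97M-V/def2-TZVP puts the barrier about 3 kcal/mol higher than B3LYP-D3(BJ)/def2-TZVP does, which would make it about 26 kcal/mol for this step.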